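How high is the barrier of `Fc1c(F)c(F)c(/[CH:3]=[CH:5]\[CH2:8][O:4][C:9](C(F)(F)F)=[NH:7])c(F)c1F>>Fc1c(F)c(F)c([C@H:3]([NH:7][C:9](C(F)(F)F)=[O:4])[CH:5]=[CH2:8])c(F)c1F`, and what does its transition state look like?

Seeing these structures, the forecaster reasoned that a weak imine and a carbon-oxygen linkage would be traded for a carbonyl and an amide carbon-nitrogen bond. It reasoned that the step would be clearly exothermic, so the transition state should sit on the reactant side. It expected an early transition state, with N7-C3 still long and O4-C8 only partly stretched. The forecaster thought that the conjugation of the alkene with the pentafluorophenyl ring at C3 would be lost, and that this would work against the driving force. It assumed that the Z geometry of the alkene would cost some energy in the ring. It reasoned that the trifluoromethyl group on C9 would make N7 a weaker nucleophile, and that the electron-poor ring would make C3 a poorer partner for any charge. That should keep the transition state tight and synchronous. From these effects the forecaster inferred a barrier of its own, and it guessed a length for each of the two bonds.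

Let us now go through the calculation patiently, one thing at a time.

The step drawn here, read from left to right, is a [3,3]-sigmatropic rearrangement of an allylic imidate to an amide (the Overman type).

The saddle point has a single imaginary frequency of 355i cm-1. At that point the reacting atoms form a ring of six atoms, in a chair. And how many stages does the path have? The path has a single stage.

Take the new bond next. The optimised structure has N7-C3 at 2.22 Å at the transition state. The forecast of 2.20 Å for N7-C3 came out 0.02 Å too short, which counts as a hit. For scale, compare N7-C3 at 1.46 Å at the product end of the path.

Now the bond that breaks. The calculation shows O4-C8 at 1.45 Å at the reactant end of the path, and then O4-C8 at 2.11 Å at the transition state. The forecast of 1.97 Å for O4-C8 came out 0.14 Å too short, which counts as a hit.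

The drawn structures ask for more than these two bonds. C9-O4 rises to a double bond and C8-C5 rises to a double bond, while N7-C9 drops to a single bond and C5-C3 drops to a single bond. To follow all of them through the ring, we need one convention: the charges are IAO charges and the bond orders are of Wiberg's kind, in the IAO basis, at B3LYP-D3(BJ)/def2-SVP.

On that footing the transition state carries an N7-C3 bond order of 0.31 at the transition state and an O4-C8 bond order of 0.28. Around the ring stand a C9-O4 bond order of 1.46 and a C8-C5 bond order of 1.52. The remaining pair shows an N7-C9 bond order of 1.49 and a C5-C3 bond order of 1.40.

Put as progress, N7-C3 stands at 32% of its change in bond order, and O4-C8 stands at 69% of its change in bond order. On average the two forming and breaking bonds stand at 50% of their change in bond order. The blind forecast that the transition state would be early does not hold: this is a central transition state. O4-C8 is further along than N7-C3 at the transition state. By this measure the transition state is less synchronous than the forecaster expected.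

That leaves the energy, which was your first question. Energies are given in electronic energy at ωB97M-V/def2-TZVP//B3LYP-D3(BJ)/def2-SVP in the gas phase, unless something else is named, and a barrier is counted from the reactant at its lowest located minimum. The whole step has a reaction energy in electronic energy between the separate, relaxed molecules of the two sides at ωB97M-V/def2-TZVP//B3LYP-D3(BJ)/def2-SVP in the gas phase that comes to -13.3 kcal/mol.

Now the climb to the saddle point: the barrier in electronic energy above the reactant at its lowest located minimum in the gas phase, always with the saddle point and the minima on both sides as optimised at B3LYP-D3(BJ)/def2-SVP, comes to 33.7 kcal/mol at B3LYP-D3(BJ)/def2-SVP, 42.5 kcal/mol at M06-2X/6-311+G(d,p), 42.0 kcal/mol at ωB97X-D/def2-SVP, 42.4 kcal/mol at ωB97X-D/def2-TZVP and 41.4 kcal/mol at ωB97M-V/def2-TZVP. The blind forecast of 28.5 kcal/mol for the barrier in electronic energy above the reactant at its lowest located minimum at ωB97M-V/def2-TZVP//B3LYP-D3(BJ)/def2-SVP in the gas phase came out 12.9 kcal/mol too low.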